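Student: In this cyclopentadiene with the methoxyphenyl group on it, how does the hydrogen get from one ring carbon to the next, and how high is the climb?

Tutor: Let us start at the reactant end of the path, with the molecule as drawn: `COc1cccc([C@@H:7]2[CH:6]=[CH:1][CH:8]=[CH:4]2)c1`. The ring of five carbons is made of C7, C6, C1, C8 and C4. C7 is the saturated one. It carries the aryl group and the hydrogen H7. The two double bonds are drawn at C6-C1 and C8-C4, and C4 is the ring neighbour of C7 on the other side.

Now look at the product, `COc1cccc([C:7]2=[CH:6][CH:1]=[CH:8][CH2:4]2)c1`. The former H7 stands on C4, and C7 has become part of the diene. Reading one drawing against the other gives the list of changes. H7-C7 breaks. H7-C4 forms. C7-C6 rises to a double bond and C1-C8 rises to a double bond. C6-C1 drops to a single bond and C8-C4 drops to a single bond. The aryl group stays on C7 throughout, and the methoxy group is untouched.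

That leaves three things open. Where do the two bonds to H7 stand near the start of the change and near its end? Where on the way does the transition state lie? How high is it?

Two conventions are needed for the walk. On the bonds, charges are IAO charges and bond orders are Wiberg bond orders in the IAO basis. On the energies, what follows is electronic energy at B3LYP-D3(BJ)/def2-SVP in the gas phase wherever nothing else is named, with each barrier counted from the minimum at the reactant end of the path.

Watch H7 and its two carbon neighbours. In the calculation, at 7% of the stretch of the path in which the bonds change the electronic energy at B3LYP-D3(BJ)/def2-SVP in the gas phase is 9.1 kcal/mol above the minimum at the reactant end of the path, with H7-C4 at 1.89 Å (bond order 0.04), H7-C7 at 1.13 Å (0.82).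

The next thing to ask is where the top of the path lies. According to the computed path, the transition state lies at 51% of the stretch of the path in which the bonds change. As for its character, judged by how far the bond changes have come, the transition state is central, and the path has a single stage.

How far along is each bond to H7 when it reaches its own midpoint? For the one to C7, H7-C7 is half changed at 51% of the stretch of the path in which the bonds change. For the one to C4, H7-C4 is half changed at 55% of that stretch.

Then go on to the product end and look at the same three atoms again. There, at 97% of the stretch of the path in which the bonds change the electronic energy at B3LYP-D3(BJ)/def2-SVP in the gas phase is 2.1 kcal/mol above the minimum at the reactant end of the path, with H7-C4 at 1.13 Å (bond order 0.85), H7-C7 at 1.85 Å (0.04).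

What remains is the height of the top. The calculation finds a 22.9 kcal/mol barrier in electronic energy above the minimum at the reactant end of the path at B3LYP-D3(BJ)/def2-SVP in the gas phase. A second energy evaluation on the same geometries yields a 23.9 kcal/mol barrier in electronic energy above the minimum at the reactant end of the path at ωB97M-V/def2-TZVP//B3LYP-D3(BJ)/def2-SVP in the gas phase.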